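`CC(C)(c1cccc(C(F)(F)F)c1)[CH:4]=[O+:9][BH3-:1]`

The bonds to account for are B1-H1, which breaks, and H1-C4, which forms, in the reaction as drawn: `CC(C)(c1cccc(C(F)(F)F)c1)[CH:4]=[O+:9][BH3-:1]>>CC(C)(c1cccc(C(F)(F)F)c1)[CH2:4][O:9][BH2:1]`. The step drawn here, read from left to right, is a hydride shift from boron to carbon in the Lewis adduct of a borane and a carbonyl compound.

What else can be read from the structures? C4 carries one hydrogen in the reactant and two in the product, and it is joined to a carbon that holds two methyl groups and a benzene ring with a trifluoromethyl group. C4-O9 drops to a single bond. O9 has a positive formal charge and B1 a negative one on the left side, and the right side is drawn with no formal charges. That settles what moves: H1 goes from B1 to C4, and the rest of the skeleton stays connected as it was.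

What does the passage of H1 cost, and which number is meant by "the barrier" of this one saddle point? An energy needs a convention: unless something else is named, an energy here is an electronic energy at ωB97M-V/def2-TZVP on geometries from B3LYP-D3(BJ)/def2-SVP in the gas phase, and a barrier is counted from the reactant at its lowest located minimum. On that footing, the step faces a 13.4 kcal/mol barrier in electronic energy above the reactant at its lowest located minimum at ωB97M-V/def2-TZVP//B3LYP-D3(BJ)/def2-SVP in the gas phase.

Does that number move when the kind of energy changes? The bare electronic energy is the starting point, and zero-point energy is the next thing to bring in. With it, the step faces a 12.5 kcal/mol barrier in electronic energy with zero-point energy above the reactant at its lowest located minimum at ωB97M-V/def2-TZVP//B3LYP-D3(BJ)/def2-SVP in the gas phase. Going from electronic energy to electronic energy with zero-point energy at B3LYP-D3(BJ)/def2-SVP in the gas phase moves the barrier, counted from the reactant at its lowest located minimum, by 0.9 kcal/mol, which counts as about the same.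

Where does enthalpy place the saddle point? The calculation arrives at a 12.2 kcal/mol barrier in enthalpy above the reactant at its lowest located minimum at ωB97M-V/def2-TZVP//B3LYP-D3(BJ)/def2-SVP in the gas phase. Going from electronic energy to enthalpy at B3LYP-D3(BJ)/def2-SVP in the gas phase lowers the barrier, counted from the reactant at its lowest located minimum, by 1.2 kcal/mol.

What about free energy? The free energy of activation is the free energy of the saddle point minus that of the reactant, the quantity that enters a rate expression. For this step it comes out as a 12.9 kcal/mol barrier in free energy (harmonic, 1 atm) above the reactant at its lowest located minimum at ωB97M-V/def2-TZVP//B3LYP-D3(BJ)/def2-SVP in the gas phase. Going from electronic energy to free energy (harmonic, 1 atm) at B3LYP-D3(BJ)/def2-SVP in the gas phase moves the barrier, counted from the reactant at its lowest located minimum, by 0.5 kcal/mol, which counts as about the same.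

Two choices inside the free energy remain open: the treatment of the low modes and the standard state. The low modes come up for review, and the step shows a 12.9 kcal/mol barrier in free energy (low modes after Grimme, 1 atm) above the reactant at its lowest located minimum at ωB97M-V/def2-TZVP//B3LYP-D3(BJ)/def2-SVP in the gas phase. The standard state is the other choice, and here the step shows a 12.9 kcal/mol barrier in free energy (harmonic, 1 M) above the reactant at its lowest located minimum at ωB97M-V/def2-TZVP//B3LYP-D3(BJ)/def2-SVP in the gas phase. With both choices made, the step shows a 12.9 kcal/mol barrier in free energy (low modes after Grimme, 1 M) above the reactant at its lowest located minimum at ωB97M-V/def2-TZVP//B3LYP-D3(BJ)/def2-SVP in the gas phase.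

What happens if the geometries stay as they are and the level of theory changes? With the saddle point and the minima on both sides kept as optimised at B3LYP-D3(BJ)/def2-SVP, the barrier in electronic energy above the reactant at its lowest located minimum in the gas phase comes to 15.0 kcal/mol at B3LYP-D3(BJ)/def2-SVP, 15.3 kcal/mol at B3LYP/6-31G(d), 13.9 kcal/mol at PBE0-D3(BJ)/def2-SVP and 13.4 kcal/mol at ωB97M-V/def2-TZVP. How far does each of the other levels stand from the one that produced the geometries? Set against B3LYP-D3(BJ)/def2-SVP, B3LYP/6-31G(d)//B3LYP-D3(BJ)/def2-SVP moves the barrier, counted from the reactant at its lowest located minimum, by 0.3 kcal/mol, which counts as about the same, both in electronic energy in the gas phase. Set against B3LYP-D3(BJ)/def2-SVP, PBE0-D3(BJ)/def2-SVP//B3LYP-D3(BJ)/def2-SVP lowers the barrier, counted from the reactant at its lowest located minimum, by 1.1 kcal/mol, both in electronic energy in the gas phase.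

Where does the step lead, with `BOCC(C)(C)c1cccc(C(F)(F)F)c1` at the end of the path? The step has a reaction energy of -37.0 kcal/mol in electronic energy between the minima at the two ends of the path at B3LYP-D3(BJ)/def2-SVP in the gas phase. It has a reaction energy of -37.6 kcal/mol in electronic energy between the minima at the two ends of the path at ωB97M-V/def2-TZVP//B3LYP-D3(BJ)/def2-SVP in the gas phase.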